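Put yourself in the forecaster's seat. It could see the structures, the bonds that change, the level and the medium. It could see no number from the calculation: no energy, no distance, no bond order. Here is the step as drawn: `Clc1ccc([CH:1]=[N+:5]=[N-:8])cc1.CCOC[C:2]#[CH:3]>>CCOC[C:2]1=[CH:3][N:8]=[N:5][C@H:1]1c1ccc(Cl)cc1`.

The step drawn here, read from left to right, is a 1,3-dipolar cycloaddition of a diazo compound to an alkyne.

Partner A is `[N-:8]=[N+:5]=[CH:1]c1ccc(Cl)cc1`, which bears C1, N5 and N8, and partner B is `[CH:3]#[C:2]COCC`, which bears C2 and C3.

What can you read off the drawing? C1 carries the chlorophenyl ring and one hydrogen, C2 carries the ethoxymethyl group, and C3 carries a hydrogen. Two bonds form, C1-C2 and N8-C3, and a five-membered ring closes through C1, C2, C3, N8 and N5. C1-N5 drops to a single bond, and C2-C3 drops from a triple to a double bond.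

So what could a mind do with that alone? The forecaster reasoned that C1 was the nucleophilic end of the dipole. It judged the alkyne essentially unactivated. The forecaster thought that joining C1 to the substituted carbon C2 was the less natural pairing, and it expected that mismatch to push the barrier up somewhat. And the geometry? The forecaster expected the C1-C2 distance at the transition state to be shorter than the N8-C3 distance, because it judged C1 the more nucleophilic terminus and the carbon-carbon bond the stronger of the two. It expected both forming bonds to be still long and the alkyne to be only modestly bent. The forecaster assumed a strongly exothermic reaction, and it concluded that the transition state would be early.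

Now open the calculation, beginning with energies. Energies are given in electronic energy with zero-point energy at ωB97M-V/def2-TZVP//B3LYP-D3(BJ)/def2-SVP in the gas phase and a barrier is counted from the separated molecules, unless something else is named. For the whole step, the calculation gives a reaction energy of -48.9 kcal/mol at ωB97M-V/def2-TZVP//B3LYP-D3(BJ)/def2-SVP in the gas phase, in electronic energy with zero-point energy, between the separate, relaxed molecules of the two sides. And how high is the pass on the way there? The computed answer is a 15.2 kcal/mol barrier at ωB97M-V/def2-TZVP//B3LYP-D3(BJ)/def2-SVP in the gas phase, in electronic energy with zero-point energy, above the separated molecules. The blind forecast of 15.0 kcal/mol for the barrier in electronic energy with zero-point energy above the separated molecules at ωB97M-V/def2-TZVP//B3LYP-D3(BJ)/def2-SVP in the gas phase turned out 0.2 kcal/mol too low, which counts as a hit.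

How long are the forming bonds at the saddle point? Start at the carbon end, where the optimised structure has a C1-C2 distance of 2.25 Å at the transition state. The forecast of 2.25 Å for C1-C2 turned out exactly right, which counts as a hit.

Turn to the nitrogen end, where the same structure shows an N8-C3 distance of 2.26 Å. The forecast of 2.40 Å for N8-C3 turned out 0.14 Å too long, which counts as a hit. For comparison, the finished ring carries a C1-C2 distance of 1.51 Å at the product end of the path and an N8-C3 distance of 1.43 Å.

Which pair of frontier orbitals stands closest? Partner A brings the HOMO of partner A at -5.7 eV at B3LYP-D3(BJ)/def2-SVP and the LUMO of partner A at -1.8 eV at B3LYP-D3(BJ)/def2-SVP. Partner B brings the HOMO of partner B at -7.3 eV at B3LYP-D3(BJ)/def2-SVP and the LUMO of partner B at 0.6 eV at B3LYP-D3(BJ)/def2-SVP. The gap from the HOMO of partner B to the LUMO of partner A at B3LYP-D3(BJ)/def2-SVP, 5.4 eV, is smaller than the gap from the HOMO of partner A to the LUMO of partner B at B3LYP-D3(BJ)/def2-SVP, 6.3 eV.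

How far have the bonds come at the top of the pass? The charges are IAO charges and the bond orders are of Wiberg's kind, in the IAO basis, at B3LYP-D3(BJ)/def2-SVP. The saddle point carries a C1-C2 bond order of 0.29 at the transition state and an N8-C3 bond order of 0.28. Inside the partners, it has a C1-N5 bond order of 1.26, a C2-C3 bond order of 2.54 and an N8-N5 bond order of 2.28. C1-C2 stands at 29% of its change in bond order, and N8-C3 stands at 25% of its change in bond order. On average the two forming bonds stand at 27% of their change in bond order. The path runs in one stage.

That leaves the look of the saddle point. The blind forecast that the transition state would be early holds: the saddle point is early.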